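`O=S1(=O)Cc2ccccc2[C:5](=[O:1])C1.[FeH2:8]<-1<-2(<-[C-]#[O+])<-[P](CC[NH:4]2CC[P:2]1(C)C)(C)C`

The hydride H8a stays on Fe8 across this step, P2 and N4 stay on the metal, and the sulfonyl group stays in its ring, which is fused to a benzene ring. A cyclic keto sulfone meets an iron dihydride: `O=S1(=O)Cc2ccccc2[C:5](=[O:1])C1.[FeH2:8]<-1<-2(<-[C-]#[O+])<-[P](CC[NH:4]2CC[P:2]1(C)C)(C)C>>[FeH+:8]<-1<-2(<-[P](C)(CC[NH:4]2CC[P:2]1(C)C)C)<-[C-]#[O+].O=S1(=O)Cc2ccccc2[C@@H:5]([O-:1])C1`. At the start Fe8 carries carbon monoxide and an amine pincer with two dimethylphosphino arms. Fe8 also carries the hydrides H8a and H8b. The two drawn molecules make up one complex at the start. Both energies and geometries were taken from OrbMol v2, which is a neural network potential. As drawn, C5-H8b forms while Fe8-H8b breaks. As drawn, the step is a hydride transfer from iron to a carbonyl carbon, which gives an ion pair. The ketone carbon C5 bears O1 and sits in the ring between the benzene ring and a methylene group attached to the sulfonyl group.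

The forecaster was given the drawing, the kind of step, the method and a note on the starting form, but no number. The forecaster took H8b to sit opposite the other hydride H8a, and reasoned that two such strong donors competing across the iron left the Fe8-H8b bond weak and very hydridic. The neutral, electron-rich metal, with its strongly donating phosphino arms, seemed ready to release H8b, and the single carbon monoxide appeared to withdraw too little density to alter this. It read the ketone as unusually electrophilic, with the sulfonyl group on the neighbouring methylene lowering the acceptor orbital and stabilising the developing alkoxide on O1. It reasoned that H4 on N4 hydrogen-bonded to O1 from the start and strengthened at the saddle point, paying for charge separation locally in a gas phase where nothing screened the ion pair. The small methyl groups on phosphorus seemed to leave the approach to C5 open, and the ring rigidity of the ketone seemed to cost little. It therefore looked for a low barrier and a slightly downhill step, with the stabilised alkoxide and the released hydride opposition offsetting the cost of a tight ion pair. The forecaster judged that such an easy, roughly thermoneutral step pointed to a near-central, slightly early saddle point, with C5-H8b still long and Fe8-H8b stretched only a little beyond its usual length.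

OrbMol v2 imitates ωB97M-V/def2-TZVPD; a small network trained at that level on like steps corrected its electronic energies. All three points were computed with paired spins, as a singlet. Zero-point energy is missing from the electronic energies, while a hydrogen moves in this step. Numbers mean gas-phase electronic energy, counted from the first minimum. The step faces a 3.7 kcal/mol barrier. The barrier counts from one arrangement and conformer of the partners, and a lower one is not ruled out. On the barrier the forecaster named 7.0 kcal/mol, which is 3.3 kcal/mol too high. The second minimum sits 3.0 kcal/mol below the first, and the guess for end minus start, -2.0 kcal/mol, ended up 1.0 kcal/mol too high. Against that stands a return barrier of 6.7 kcal/mol.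

At the transition state C5-H8b is 1.65 Å; the guess for C5-H8b in the transition state, 1.70 Å, came out 0.05 Å too long. Fe8-H8b is 1.63 Å in the transition state; for Fe8-H8b at the saddle the forecast stood at 1.62 Å, 0.01 Å too short. N4-H4 reads 1.03 Å at the saddle, and O1···H4 reads 1.85 Å in the transition state. O1-C5 stands at 1.25 Å at the saddle. Fe8-H8a comes to 1.55 Å in the transition structure. Fe8-P2 is 2.18 Å at the transition state, and at the transition state Fe8-N4 reads 2.07 Å.

The drawing leaves it out, but at the end H8b is still held by Fe8 as well. H4 stays on N4, and at the end it holds O1 in an ion pair, and its own move was not followed. Bond lengths at the start and the end are left out, as too few were checked.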